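`C[S@@:4](=[O:5])[C:1](C)(CCC(F)(F)F)[CH3:2]`

In the drawing, the sulfur S4 carries three partners: a methyl group, the oxygen O5 and the carbon C1. C1 bears no hydrogen of its own. It holds S4, a methyl group, the methyl carbon C2 and a chain of two methylene units that ends in the trifluoromethyl group. The carbon of that group is the third along the chain from C1, and none of its fluorine atoms belongs to a bond that changes. C2 is one of the two methyl groups on C1, and H2 is one of its three hydrogens.

The step as drawn is `C[S@@:4](=[O:5])[C:1](C)(CCC(F)(F)F)[CH3:2]>>C[S:4][OH:5].C[C:1](CCC(F)(F)F)=[CH2:2]`. The step drawn here, read from left to right, is a sulfoxide syn elimination.

The right-hand side holds two molecules. One is `C[S:4][OH:5]`, in which S4 keeps its methyl group and O5 bears the former H2. The other is the alkene `[CH2:2]=[C:1](C)CCC(F)(F)F`, in which C1 and C2 are joined by a double bond and the chain with the trifluoromethyl group stays on C1.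

The reacting atoms form a chain in the drawing: O5 is bound to S4, S4 to C1, C1 to C2, and C2 to H2. One bond forms, H2-O5, between the two ends of that chain. Two bonds break, H2-C2 and C1-S4. C2-C1 rises to a double bond, and S4-O5 drops to a single bond. The drawing leaves the energies and the timing of these changes open.

Here the level is B3LYP-D3(BJ)/def2-SVP in the gas phase, energies are told in electronic energy and a barrier is measured from the minimum at the reactant end of the path, save where something else is named. The bond orders are of Wiberg's kind, in the IAO basis.

The atoms to look at on the climb are H2, O5, C2, C1 and S4. For these, once 51% of the stretch of the path in which the bonds change lies behind, the electronic energy at B3LYP-D3(BJ)/def2-SVP in the gas phase has come to 20.5 kcal/mol above the minimum at the reactant end of the path; H2-O5 measures 1.49 Å (bond order 0.22), H2-C2 measures 1.18 Å (0.69), C1-S4 measures 2.47 Å (0.46).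

Where does the transition state lie? The transition state lies at 58% of the stretch of the path in which the bonds change. The calculation gives a barrier of 22.1 kcal/mol above the minimum at the reactant end of the path, in electronic energy at B3LYP-D3(BJ)/def2-SVP in the gas phase. Beside it stands a barrier of 34.4 kcal/mol above the minimum at the reactant end of the path, in electronic energy at ωB97M-V/def2-TZVP//B3LYP-D3(BJ)/def2-SVP in the gas phase.

How far have the three bonds come at that saddle point? Early or late is judged here by the bond orders: on average the three forming and breaking bonds have come 51% of their way at the transition state (early under 40%, late over 60%), which makes it central; the place on the way, in per cent of the stretch, is a second measure.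

Do H2-C2 and H2-O5 change one after the other, or at one pace? Along the path H2-C2 and H2-O5 change together. Which of the two has come further at the transition state? H2-C2 and H2-O5 are about equally far along at the transition state. The path runs in one stage.

The same atoms, H2, O5, C2, C1 and S4, are the ones to look at again. For them, once 99% of the stretch of the path in which the bonds change lies behind, the electronic energy at B3LYP-D3(BJ)/def2-SVP in the gas phase has come to 7.5 kcal/mol above the minimum at the reactant end of the path; H2-O5 measures 0.99 Å (bond order 0.78), H2-C2 measures 1.88 Å (0.08), C1-S4 measures 2.84 Å (0.06). At 99% of that stretch the path is not yet at its end: the energy there lies 5.2 kcal/mol above the minimum at the product end of the path. The calculation arrives at a reaction energy that comes to 2.3 kcal/mol between the minima at the two ends of the path, in electronic energy at B3LYP-D3(BJ)/def2-SVP in the gas phase. A basis as small as def2-SVP describes oxidised sulfur poorly. With the geometries unchanged, a better level, ωB97M-V/def2-TZVP, gives this step a reaction energy of +11.0 kcal/mol.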